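`CC(C)[N:9]=[C:5]=O.N=[CH2:4]`

Which bonds between C5, C4, N9 and H4 have to be made and broken in `CC(C)[N:9]=[C:5]=O.N=[CH2:4]>>[H]/N=[CH:4]\[C:5](=O)[NH:9]C(C)C`, and what does the barrier of this step come to?

The steps of one class all share one pattern of changing bonds between the same elements; in this step a carbon-carbon bond forms, a hydrogen-nitrogen bond forms, a carbon-hydrogen bond breaks and a carbon-nitrogen double bond becomes a single bond; the members are steps that start from two molecules, taken from a public data set and computed anew. Of a structure only the changing bonds, and which of them have an atom in common, decide on membership; 10 non-hydrogen atoms is the largest member's size.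

Let's take the two molecules one at a time, as drawn. The first is isopropyl isocyanate. N9 carries the isopropyl group, a carbon bearing two methyl groups and a hydrogen, and N9 is double-bonded to C5. C5 has just two neighbours, N9 and an oxygen, and it is double-bonded to both. The second molecule is methanimine. C4 carries two hydrogens, H4 and one other, and is double-bonded to a nitrogen that bears one hydrogen.

Now look at the atoms that react. The C4-H4 bond breaks, and H4 passes to N9, where the N9-H4 bond forms. In the same step the C5-C4 bond forms, joining the two molecules, and N9-C5 drops to a single bond. At the saddle point, C4, C5, N9 and H4 form a ring of four atoms.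

The product is an amide with a new carbon-carbon link. C5 now bears the oxygen, N9 and C4; N9 bears the isopropyl group, the former H4 and C5; C4 bears one hydrogen, the imine nitrogen and C5.

Barriers from the separated molecules, in electronic energy, in the gas phase, on geometries optimised at B3LYP-D3(BJ)/def2-SVP. This step's barrier reads 66.0 kcal/mol at B3LYP/def2-SVP and 62.4 kcal/mol at B3LYP-D3(BJ)/def2-SVP, a move by -3.6 kcal/mol. That move has a median of -4.4 kcal/mol in its class (76 steps computed alike) and runs from -6.0 kcal/mol to -3.3 kcal/mol in eight of ten: this step lies inside that span. For a next step computed alike expect the barrier at B3LYP-D3(BJ)/def2-SVP within 1.6 kcal/mol of its barrier at B3LYP/def2-SVP plus the class's median: it held in eight of ten or more of these steps. This step's own barriers, 66.0 kcal/mol at B3LYP/def2-SVP and 62.4 kcal/mol at B3LYP-D3(BJ)/def2-SVP, differ by 3.6 kcal/mol; with the median added the sum reads 61.6 kcal/mol and misses by 0.8 kcal/mol: within the allowance. This step belongs to the 76 steps counted.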